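Question: for the ring closure `C/[N:7]=[C:3](N)/[C:8](O)=[CH:4]\C>>C[N:7]1[C:3](N)=[C:8](O)[C@H:4]1C`, how high is the barrier at each of the levels applied to the same set of optimised structures, and how does each number stand against the one from the geometry's own level?

The bonds change within a ring of four reacting atoms at the saddle point: N7, C3, C8 and C4. In the reactant `C/[N:7]=[C:3](N)/[C:8](O)=[CH:4]\C` these four atoms form an open chain. N7 carries a methyl group and is drawn with a double bond to C3; C3 carries the amino group and is joined by a single bond to C8; C8 carries the hydroxyl group and is drawn with a double bond to C4, which bears a hydrogen and a methyl group. The two ends of the chain, N7 and C4, are unconnected. In the product `C[N:7]1[C:3](N)=[C:8](O)[C@H:4]1C` they are joined. The C4-N7 bond forms. The C8-C4 bond drops to a single bond, the C3-C8 bond rises to a double bond, and the C3-N7 bond drops to a single bond. C4 becomes a stereocentre with four different neighbours.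

The saddle point and the minima on both sides of it were optimised at B3LYP-D3(BJ)/def2-SVP in the gas phase. The remaining levels are single points on those structures. Two things are open. What does each level give for the climb from the open chain to the saddle point? And by how much does each of them move the number of the geometry's own level?

A convention comes before any energy: what follows is electronic energy at B3LYP-D3(BJ)/def2-SVP in the gas phase wherever nothing else is named, with each barrier counted from the minimum at the reactant end of the path.

The barriers are taken functional by functional. According to the calculation, on the geometries optimised at B3LYP-D3(BJ)/def2-SVP, the saddle point's and those of the minima on both sides, the barrier in electronic energy above the minimum at the reactant end of the path in the gas phase comes to 53.6 kcal/mol at B3LYP/def2-SVP, 55.5 kcal/mol at M06-2X/def2-TZVP, 53.9 kcal/mol at ωB97M-V/def2-TZVP and 53.1 kcal/mol at B3LYP-D3(BJ)/def2-SVP.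

The reaction energies are a separate matter. For the geometry's own level the calculation gives a reaction energy of 27.9 kcal/mol in electronic energy between the minima at the two ends of the path at B3LYP-D3(BJ)/def2-SVP in the gas phase. With the dispersion term left out it gives a reaction energy of 28.0 kcal/mol in electronic energy between the minima at the two ends of the path at B3LYP/def2-SVP//B3LYP-D3(BJ)/def2-SVP in the gas phase. The next functional yields a reaction energy of 26.0 kcal/mol in electronic energy between the minima at the two ends of the path at M06-2X/def2-TZVP//B3LYP-D3(BJ)/def2-SVP in the gas phase. The final one yields a reaction energy of 25.4 kcal/mol in electronic energy between the minima at the two ends of the path at ωB97M-V/def2-TZVP//B3LYP-D3(BJ)/def2-SVP in the gas phase.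

Now the shifts of the barrier, in the same sequence of levels. As the calculation has it, going from B3LYP-D3(BJ)/def2-SVP to B3LYP/def2-SVP//B3LYP-D3(BJ)/def2-SVP, in electronic energy in the gas phase, moves the barrier, counted from the minimum at the reactant end of the path, by 0.5 kcal/mol, which counts as about the same. For the second functional, going from B3LYP-D3(BJ)/def2-SVP to M06-2X/def2-TZVP//B3LYP-D3(BJ)/def2-SVP, in electronic energy in the gas phase, raises the barrier, counted from the minimum at the reactant end of the path, by 2.4 kcal/mol. For the third, going from B3LYP-D3(BJ)/def2-SVP to ωB97M-V/def2-TZVP//B3LYP-D3(BJ)/def2-SVP, in electronic energy in the gas phase, moves the barrier, counted from the minimum at the reactant end of the path, by 0.7 kcal/mol, which counts as about the same.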